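Start with what sits on the reacting atoms in the reaction as drawn: `C[c:3]1[n:11][n:7][cH:2][n:9][n:5]1.CCS[CH:6]=[CH2:4]>>CCS[C@H:6]1[C@:3]2(C)[N:11]=[N:7][C@@H:2]([N:9]=[N:5]2)[CH2:4]1`. The step drawn here, read from left to right, is a Diels-Alder reaction of an azine with an alkene.

The azine `C[c:3]1[n:11][n:7][cH:2][n:9][n:5]1` is a six-membered ring of two carbons and four nitrogens, and the two carbons stand opposite each other. C3 carries a methyl group and C2 carries a hydrogen. Each of these carbons has two ring nitrogens as neighbours: N5 and N11 on C3, N7 and N9 on C2. The nitrogens are joined in pairs, N5 to N9 and N11 to N7.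

The alkene `[CH2:4]=[CH:6]SCC` has two different ends. C6 carries a hydrogen and a sulfur atom, and that sulfur bears an ethyl group. C4 is a methylene end with two hydrogens. As drawn, C6 meets the methyl-bearing C3, and C4 meets C2, the ring carbon with the hydrogen.

Two bonds form: C3-C6 and C2-C4. In the alkene, C6-C4 drops to a single bond. In the azine ring, C3-N5, C3-N11, N9-C2 and N7-C2 each drop to a single bond, while N5-N9 and N11-N7 each rise to a double bond. Nothing leaves in this step: every atom of both molecules stays in the product.

What is new in the product `CCS[C@@H:6]1[CH2:4][C@H:2]2[N:7]=[N:11][C@:3]1(C)[N:5]=[N:9]2` is a bicyclic cage. C3 and C2 are its bridgehead carbons, joined by three two-atom bridges: N5-N9, N11-N7 and C6-C4. The sulfur group now stands on C6, next to the bridgehead that bears the methyl group.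

Electronic energies in the gas phase, barriers from the separated molecules; both levels on geometries from B3LYP-D3(BJ)/def2-SVP. Between M06-2X/def2-TZVP and ωB97M-V/def2-TZVP this step's barrier moves by +0.5 kcal/mol: from 14.7 kcal/mol to 15.2 kcal/mol. Its class, 221 steps computed alike, has a median of +0.3 kcal/mol for that change, with eight of ten from -0.1 kcal/mol to +0.6 kcal/mol: this step lies inside that span. Between M06-2X/def2-TZVP and ωB97M-V/def2-TZVP the class's median move is small, +0.3 kcal/mol: on a next step of this class computed alike it is the allowance that counts: 0.4 kcal/mol around the barrier at M06-2X/def2-TZVP with the median added, as in eight of ten or more of these steps. Tried on this step: 15.0 kcal/mol expected, 15.2 kcal/mol found at ωB97M-V/def2-TZVP: off by 0.2 kcal/mol, inside the allowance.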